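In `CC(C)/[CH:3]=[S+:6]/[O-:5].CN(C)C(=O)[CH:2]=[CH2:1]>>CC(C)[C@H:3]1[S:6][O:5][C@H:2](C(=O)N(C)C)[CH2:1]1`, C3-C1 forms and O5-C2 forms, and the two new bonds close a ring of five atoms in the product. C3-S6 drops to a single bond. C1-C2 drops to a single bond as well. The partner `CC(C)/[CH:3]=[S+:6]/[O-:5]` brings C3, S6 and O5, and the alkene `[CH2:1]=[CH:2]C(=O)N(C)C` brings C1 and C2. A second reaction keeps the same partner and uses the alkene `[CH2:1]=[CH:2]c1ccsc1`. The dimethylcarbamoyl member and the 3-thienyl member differ in one group, the one on C2. That carbon is itself a reacting atom: the new bond O5-C2 ends there, while its neighbour C1 takes up C3. The group therefore stands directly on an atom that acquires a bond. What does this exchange do to the barrier? Which of the two new bonds has come further in each member? How evenly do they change, and what charge sits at each end of O5-C2?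

The barrier is the opening question, and energies are given in electronic energy at ωB97M-V/def2-TZVP//B3LYP-D3(BJ)/def2-SVP in the gas phase, unless something else is named, and a barrier is counted from the separated molecules. Between the two alkenes, from the dimethylcarbamoyl member to the 3-thienyl member the barrier in electronic energy above the separated molecules at ωB97M-V/def2-TZVP//B3LYP-D3(BJ)/def2-SVP in the gas phase goes up by 4.8 kcal/mol, from 13.4 kcal/mol to 18.2 kcal/mol.

The transition states come next, and here charges are IAO charges and bond orders are Wiberg bond orders in the IAO basis, at B3LYP-D3(BJ)/def2-SVP. The calculation finds that the transition state is early in both members. The group stands on C2, and the bond to examine is the one ending at that carbon. Has O5-C2 come further than C3-C1 in each member? At the transition state of the dimethylcarbamoyl member, C3-C1 is further along than O5-C2. In the other member, C3-C1 is further along than O5-C2 at the transition state of the 3-thienyl member. How evenly do the two new bonds change? The synchronicity at the transition state of the dimethylcarbamoyl member, 0.74, is larger than that at the transition state of the 3-thienyl member, 0.68.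

Charge at the two ends of the O5-C2 bond is the next point of contrast. The optimised structures hold -0.73 e on O5 at the transition state of the dimethylcarbamoyl member and -0.75 e on O5 at the transition state of the 3-thienyl member. At the carbon end, the charge on C2 at the transition state of the 3-thienyl member, -0.08 e, is more positive than that at the transition state of the dimethylcarbamoyl member, -0.12 e. For the remaining quantities, the two members are about the same in the mean share of their change in bond order that the two forming bonds have made, the charge on C3 and the charge on C1, all at the transition state.

Where does each step end? In the calculation, the reaction energy in electronic energy between the separate, relaxed molecules of the two sides at ωB97M-V/def2-TZVP//B3LYP-D3(BJ)/def2-SVP in the gas phase for the dimethylcarbamoyl member, -38.2 kcal/mol, is lower than that for the 3-thienyl member, -35.3 kcal/mol. For the barriers once more, the barrier in electronic energy above the separated molecules at B3LYP-D3(BJ)/def2-SVP in the gas phase for the dimethylcarbamoyl member, 1.2 kcal/mol, is lower than that for the 3-thienyl member, 6.8 kcal/mol.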